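What is the height of the barrier for `COC(OC)c1cc[c:3](-[c:1]2[n:8][o:7][c:2](=O)[o:6]2)s1>>COC(OC)c1cc[c:3]([N:8]=[C:1]=[O:6])s1.O=[C:2]=[O:7]`, and what does its transition state look like?

The forecaster thought that the weakest bond in the five-membered ring should be N8-O7.

The step drawn here, read from left to right, is a loss of carbon dioxide from a dioxazolone to an isocyanate (the Lossen type).

The five-membered ring holds C1, N8, O7, C2 and O6, and C2 carries a carbonyl oxygen outside the ring. C1 is bonded to C3 of a thiophene, and the far side of the thiophene carries a dimethyl acetal group. As drawn, C3-N8 forms, and C3-C1, N8-O7 and C2-O6 break. C3 thus moves from C1 to N8, and C2 leaves with O7 and its carbonyl oxygen as carbon dioxide.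

The forecaster expected N8-O7 to be the most advanced of the changing bonds, stretched clearly beyond a normal single bond. It expected C2-O6 to lag and to be only moderately elongated, since the loss of carbon dioxide should follow the cleavage of N8-O7. C3-C1 should be only partly broken at the transition state, and C3-N8 should be only beginning to form. The forecaster concluded that the transition state would be central.

For the barrier, the forecaster argued that a strongly exothermic step should need heating but no forcing conditions. It reasoned that an electron-rich thiophene should be a good migrating group and should lower the barrier further. The forecaster assumed that the remote acetal would help the migration only slightly. From these thoughts it arrived at a figure for the barrier that would be tested against the calculation.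

The answer goes bond by bond, starting in the ring. For the nitrogen-oxygen bond, the optimised structures have N8-O7 at 1.41 Å at the reactant end of the path and N8-O7 at 1.95 Å at the transition state. The forecast of 1.98 Å for N8-O7 came out 0.03 Å too long, which counts as a hit.

The carbon-oxygen bond of the ring runs from C2-O6 at 1.38 Å at the reactant end of the path to C2-O6 at 2.04 Å at the transition state. The forecast of 1.72 Å for C2-O6 came out 0.32 Å too short.

The migrating carbon comes next, with C3-C1 at 1.44 Å at the reactant end of the path and C3-C1 at 1.50 Å at the transition state. Its new partner shows C3-N8 at 2.11 Å and C3-N8 at 1.37 Å at the product end of the path.

How far has each bond come? Here, by bond order is meant the Wiberg bond order in the IAO basis, by charge the IAO charge, at B3LYP-D3(BJ)/def2-SVP. At the transition state the ring bonds show an N8-O7 bond order of 0.34 at the transition state and a C2-O6 bond order of 0.25. Measured as a share of the whole way, N8-O7 has covered 66% of the way to its product bond order, and C2-O6 has covered 75% of the way to its product bond order. On this measure, the forecast that N8-O7 would be the most advanced bond and that C2-O6 would lag does not hold. Around the migrating carbon the calculation has a C3-C1 bond order of 0.90 and a C3-N8 bond order of 0.21. On the same measure, C3-C1 has covered 19% of the way to its product bond order, and C3-N8 has covered 17% of the way to its product bond order. The four forming and breaking bonds have made 44% of their change in bond order on average. The blind forecast that the transition state would be central holds: the transition state is central.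

Read along the path, along the path N8-O7 changes before C3-N8, and along the path C3-N8 lags behind C2-O6. The bonds that stay behind in the two products also take part, with a C1-O6 bond order of 1.47 at the transition state and an O7-C2 bond order of 1.65. The oxygen atoms of the breaking bonds carry charge as well: the calculation has O7 with a charge of -0.21 e at the reactant end of the path and O7 with a charge of -0.32 e at the transition state. Its partner across the ring has O6 with a charge of -0.30 e at the reactant end of the path and O6 with a charge of -0.46 e at the transition state. The path runs in one stage.

That leaves the energies. Unless something else is named, barriers are counted from the minimum at the reactant end of the path and given in electronic energy, in the gas phase, at B3LYP-D3(BJ)/def2-TZVP//B3LYP-D3(BJ)/def2-SVP. The step as a whole comes with a -45.1 kcal/mol reaction energy at B3LYP-D3(BJ)/def2-TZVP//B3LYP-D3(BJ)/def2-SVP in the gas phase, in electronic energy, between the minima at the two ends of the path. For the climb to the transition state, the computed result is a barrier of 36.1 kcal/mol at B3LYP-D3(BJ)/def2-TZVP//B3LYP-D3(BJ)/def2-SVP in the gas phase, in electronic energy, above the minimum at the reactant end of the path. The blind forecast of 31.0 kcal/mol for the barrier in electronic energy above the minimum at the reactant end of the path at B3LYP-D3(BJ)/def2-TZVP//B3LYP-D3(BJ)/def2-SVP in the gas phase came out 5.1 kcal/mol too low. With the geometries unchanged, a better level, ωB97M-V/def2-TZVP, gives this step a barrier of 43.6 kcal/mol and a reaction energy of -38.3 kcal/mol.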